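Two new bonds have to be made in `C[c:7]1o[c:2](C)[cH:6][cH:1]1.COC[C:8](C)=[S:9]>>COC[C@:8]1(C)[C@@:7]2(C)O[C@:2](C)([CH:6]=[CH:1]2)[S:9]1`: C7-C8 and C2-S9. No atom leaves, and the other changes lie in bonds already present. With the ring on the left drawn in alternating single and double bonds, C7-C1 drops to a single bond, C6-C2 drops to a single bond, and C1-C6 rises to a double bond. On the other partner, C8-S9 drops to a single bond. The step drawn here, read from left to right, is a hetero-Diels-Alder reaction of a diene with a thiocarbonyl compound.

The ring on the left has five atoms, one of them oxygen, with a methyl group on C7 and another on C2. These are the two carbons of the ring that take the new bonds. C8 carries a methyl group and a methoxymethyl group.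

The saddle point and the minima on both sides were optimised at B3LYP-D3(BJ)/def2-SVP in the gas phase, and every other level here is a single point on those structures. At the saddle point the reacting atoms form a ring of six atoms, and the shape is endo, with methoxymethyl as the reference group.

A synthetic chemist has two plain questions at this stage. How high is the barrier at the level that found these structures? And how far does that number differ from level to level, along with the reaction energy?

Unless the sentence names something else, read every energy as electronic energy at B3LYP-D3(BJ)/def2-SVP in the gas phase and every barrier as measured from the separated molecules. On that footing the calculation gives a barrier that comes to 6.9 kcal/mol in electronic energy above the separated molecules at B3LYP-D3(BJ)/def2-SVP in the gas phase. The two sides of the equation are separated by a reaction energy of -10.9 kcal/mol in electronic energy between the separate, relaxed molecules of the two sides at B3LYP-D3(BJ)/def2-SVP in the gas phase.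

Now come two levels that share a functional and differ in basis set. The first gives a barrier that comes to 7.8 kcal/mol in electronic energy above the separated molecules at M06-2X/6-31G(d)//B3LYP-D3(BJ)/def2-SVP in the gas phase. For the overall reaction, the same level has a reaction energy of -14.9 kcal/mol in electronic energy between the separate, relaxed molecules of the two sides at M06-2X/6-31G(d)//B3LYP-D3(BJ)/def2-SVP in the gas phase. With B3LYP-D3(BJ)/def2-SVP as the reference, M06-2X/6-31G(d)//B3LYP-D3(BJ)/def2-SVP moves the barrier, counted from the separated molecules, by no more than 0.9 kcal/mol, in electronic energy in the gas phase: the two values count as about the same.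

The second basis set brings a barrier that comes to 8.4 kcal/mol in electronic energy above the separated molecules at M06-2X/6-311+G(d,p)//B3LYP-D3(BJ)/def2-SVP in the gas phase. Its figure for the overall reaction is a reaction energy of -14.2 kcal/mol in electronic energy between the separate, relaxed molecules of the two sides at M06-2X/6-311+G(d,p)//B3LYP-D3(BJ)/def2-SVP in the gas phase. With B3LYP-D3(BJ)/def2-SVP as the reference, M06-2X/6-311+G(d,p)//B3LYP-D3(BJ)/def2-SVP gives a barrier, counted from the separated molecules, that is 1.5 kcal/mol higher, in electronic energy in the gas phase.

The next level changes functional and basis set at once, and it delivers a barrier that comes to 7.6 kcal/mol in electronic energy above the separated molecules at PBE0-D3(BJ)/def2-TZVP//B3LYP-D3(BJ)/def2-SVP in the gas phase. Beside that barrier stands a reaction energy of -14.6 kcal/mol in electronic energy between the separate, relaxed molecules of the two sides at PBE0-D3(BJ)/def2-TZVP//B3LYP-D3(BJ)/def2-SVP in the gas phase. With B3LYP-D3(BJ)/def2-SVP as the reference, PBE0-D3(BJ)/def2-TZVP//B3LYP-D3(BJ)/def2-SVP moves the barrier, counted from the separated molecules, by no more than 0.7 kcal/mol, in electronic energy in the gas phase: the two values count as about the same.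

One further level remains for this saddle point, and it gives a barrier that comes to 12.3 kcal/mol in electronic energy above the separated molecules at ωB97X-D/6-311+G(d,p)//B3LYP-D3(BJ)/def2-SVP in the gas phase. The overall reaction there comes out as a reaction energy of -12.3 kcal/mol in electronic energy between the separate, relaxed molecules of the two sides at ωB97X-D/6-311+G(d,p)//B3LYP-D3(BJ)/def2-SVP in the gas phase. With B3LYP-D3(BJ)/def2-SVP as the reference, ωB97X-D/6-311+G(d,p)//B3LYP-D3(BJ)/def2-SVP gives a barrier, counted from the separated molecules, that is 5.4 kcal/mol higher, in electronic energy in the gas phase.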